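`CS(=O)(=O)[C:8]([CH:6]=[CH2:9])=[CH2:2].C[N:1]=[O:3]>>CS(=O)(=O)[C:8]1=[CH:6][CH2:9][N:1](C)[O:3][CH2:2]1`

`C[C:8]([CH:6]=[CH2:9])=[CH2:2].C[N:1]=[O:3]>>C[C:8]1=[CH:6][CH2:9][N:1](C)[O:3][CH2:2]1`

Taken from left to right as drawn, the one reaction is a hetero-Diels-Alder reaction of a diene with a heterodienophile and so is the other.

The single change between the two structures is the group on C8: a methylsulfonyl group, bonded through sulfur, in the methylsulfonyl member, and a methyl group in the methyl member. On the left-hand side of each reaction stand two molecules, the diene that carries this group and nitrosomethane. On the right-hand side stands one molecule, a six-membered ring of the atoms N1, O3, C2, C8, C6 and C9. In both reactions, the right-hand side has two bonds that the left-hand side lacks: C9-N1 and C2-O3. The double bonds C8-C2, C9-C6 and N1-O3 are gone: each drops to a single bond. C6-C8 rises to a double bond, the one double bond of the ring. The changed group stands on an atom whose bonds change, on both sides. On the left-hand side, C8 is an inner carbon of the diene; on the right-hand side, it is a ring carbon. C8 takes part in neither new bond, and it stands next to C2, which carries the new bond to O3.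

Either member's reaction energy is a difference between the separate, relaxed molecules of the two sides: right-hand side less left-hand side; the structures of reactants and products were optimised once, at B3LYP-D3(BJ)/def2-SVP, and their harmonic frequencies come from that level too; which member has the lower, that is the more negative, reaction energy is said only for differences above 1.0 kcal/mol; the level B3LYP-D3(BJ)/def2-SVP and the gas phase are common to the four reaction energies; in the free energies the temperature is 298.15 K and each molecule is an ideal gas at 1 atm; two molecules end as one in both reactions: translation and rotation are given up for vibration, a loss of entropy that the free energy counts and the electronic energy does not.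

The methylsulfonyl member has a reaction energy of -35.5 kcal/mol in electronic energy, the methyl member one of -37.2 kcal/mol; the methyl member's reaction energy is the lower of the two, by 1.7 kcal/mol.

In free energy the methylsulfonyl member shows a reaction energy of -16.7 kcal/mol, the methyl member one of -18.5 kcal/mol; the methyl member's reaction energy is the lower of the two, by 1.8 kcal/mol.

Subtracting the methylsulfonyl member's reaction energy from the methyl member's gives the energy of a formal exchange: the methyl member's reaction forwards, the methylsulfonyl member's backwards.

Between electronic energy and free energy the shifts in reaction energy are +18.8 kcal/mol for the methylsulfonyl member, +18.7 kcal/mol for the methyl member; the difference reads -1.7 kcal/mol in electronic energy and -1.8 kcal/mol in free energy and so changes by 0.1 kcal/mol.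

For this class the count runs over 479 pairs, which draw on 470 reactions: the median shift of a reaction energy is 18.9 kcal/mol in size, the median change of a difference 0.3 kcal/mol; eight in ten differences change by 0.7 kcal/mol or less; a lower member is named in electronic energy in 337 pairs; in free energy that member stays lower in 317, gives way in none, and the call is too close in 20; this pair is part of that count.

If a further pair from the class is to be judged, the difference in electronic energy is kept as the estimate in free energy, with 0.7 kcal/mol either way covering eight cases out of ten; of the 337 ranked pairs the ranking survives in 317; for a single reaction energy the median shift is 18.9 kcal/mol, two times the difference's 0.3 kcal/mol or more; agreement between the two settings is counted; the accuracy of the harmonic treatment is a separate matter.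

Held against that rule, this pair's difference changes by 0.1 kcal/mol, within the rule's 0.7 kcal/mol; and the methyl member keeps the lower reaction energy from electronic energy to free energy.

How often such an estimate holds was counted on some computed cases of the class; for further cases it may hold less often.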